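`Br[C:9]#[N+:4][O-:3].CO/[CH:6]=[CH:5]/C=O`

Two new bonds have to be made here: C9-C6 forms and O3-C5 forms. They join `Br[C:9]#[N+:4][O-:3]` to `CO/[CH:6]=[CH:5]/C=O`. The drawn structures show the rest of the bookkeeping: C9-N4 drops to a double bond and C6-C5 drops to a single bond. The product is `CO[C@H:6]1[C:9](Br)=[N:4][O:3][C@@H:5]1C=O`, with a bromine on C9, a methoxy group on C6 and an aldehyde group on C5. At the saddle point the reacting atoms form a ring of five atoms.

How high is the barrier? And which number is meant by that word, when one saddle point can be quoted in several ways? A convention comes before any value: the level is ωB97M-V/def2-TZVP//B3LYP-D3(BJ)/def2-SVP in the gas phase and the energies are given in electronic energy, unless something else is named; a barrier is counted from the separated molecules. On that footing the calculation gives a barrier in electronic energy above the separated molecules at ωB97M-V/def2-TZVP//B3LYP-D3(BJ)/def2-SVP in the gas phase that comes to 14.5 kcal/mol.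

What happens as the kind of energy is changed? With the vibrations at rest counted in, the result is a barrier in electronic energy with zero-point energy above the separated molecules at ωB97M-V/def2-TZVP//B3LYP-D3(BJ)/def2-SVP in the gas phase that comes to 14.9 kcal/mol. The enthalpy of activation is the heat content of the saddle point minus that of the starting materials, thermal energy included. For this cycloaddition it appears as a barrier in enthalpy above the separated molecules at ωB97M-V/def2-TZVP//B3LYP-D3(BJ)/def2-SVP in the gas phase that comes to 14.1 kcal/mol. The free energy is the next kind, and there the computed value is a barrier in free energy (harmonic, 1 atm) above the separated molecules at ωB97M-V/def2-TZVP//B3LYP-D3(BJ)/def2-SVP in the gas phase that comes to 26.9 kcal/mol. Treating the soft vibrations differently leads to a barrier in free energy (low modes after Grimme, 1 atm) above the separated molecules at ωB97M-V/def2-TZVP//B3LYP-D3(BJ)/def2-SVP in the gas phase that comes to 27.1 kcal/mol. Then comes the standard state, where the harmonic treatment yields a barrier in free energy (harmonic, 1 M) above the separated molecules at ωB97M-V/def2-TZVP//B3LYP-D3(BJ)/def2-SVP in the gas phase that comes to 25.0 kcal/mol.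

From where is the climb counted? Is there a second starting point once the two molecules have met? The optimised structures give a barrier in electronic energy above the complex of the two partners at ωB97M-V/def2-TZVP//B3LYP-D3(BJ)/def2-SVP in the gas phase that comes to 18.1 kcal/mol. For the same starting point the free energy is a barrier in free energy (harmonic, 1 M) above the complex of the two partners at ωB97M-V/def2-TZVP//B3LYP-D3(BJ)/def2-SVP in the gas phase that comes to 21.4 kcal/mol. How far apart do the two zeros lie at the level of the geometries? There, counted from the complex of the two partners the barrier in electronic energy at B3LYP-D3(BJ)/def2-SVP in the gas phase is 5.3 kcal/mol higher than counted from the separated molecules. One caution: in a basis of this size each partner borrows the other's basis functions once the two are close, which lowers the complex and the transition state by a few kcal/mol against the separated molecules (basis-set superposition).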